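`COC[C:9](=[C:1]=[O:5])[C:3](C)=[O:4].C[C:2]#[CH:6]>>COC[c:9]1[c:1](=[O:5])[cH:6][c:2](C)[o:4][c:3]1C`

`C[C:3](=[O:4])[C:9](c1cccnc1)=[C:1]=[O:5].C[C:2]#[CH:6]>>C[c:3]1[o:4][c:2](C)[cH:6][c:1](=[O:5])[c:9]1-c1cccnc1`

The two reactions shown share their class: either one, taken from left to right as drawn, is a [4+2] cycloaddition of an alpha-oxoketene with an alkyne to a 4H-pyran-4-one.

The single change between the two structures is the group on C9: a methoxymethyl group in the methoxymethyl member, a 3-pyridyl ring in the 3-pyridyl member. On the left-hand side of each member stands a ketene, whose carbon C1 carries O5 and is double-bonded to C9. C9 also bears an acetyl group, with carbonyl carbon C3 and carbonyl oxygen O4, plus the group that varies. Beside this molecule stands propyne, with C2 carrying the methyl group and C6 the terminal hydrogen. The right-hand side is one molecule, built on a six-membered ring that holds one oxygen atom. Two bonds are new there: O4-C2 forms, and C1-C6 forms. These close the ring O4, C2, C6, C1, C9, C3. No link between two atoms is gone; the rest is a reshuffling of single, double and triple bonds. C9-C1 drops to a single bond, O4-C3 drops to a single bond, C2-C6 drops from a triple to a double bond, and C3-C9 rises to a double bond. The varied group sits directly on C9 on both sides, and C9 is itself an atom whose bonds change. On the left, C9 is the carbon joining the ketene to the acetyl group; on the right, it is the ring carbon between C1 and C3. The methoxymethyl group is attached through its methylene carbon, the 3-pyridyl ring through a ring carbon, and the methoxy oxygen and the pyridine nitrogen stand further off.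

Either member's reaction energy is a difference between the separate, relaxed molecules of the two sides: right-hand side less left-hand side; gas phase and electronic energy are common to the four reaction energies; two reaction energies within 1.0 kcal/mol of each other are too close to call; otherwise the more negative one is named as the lower; at neither level is a structure relaxed again: reactants and products stand as optimised at B3LYP-D3(BJ)/def2-SVP.

Taken at M06-2X/def2-TZVP, the reaction energy is -58.2 kcal/mol in the methoxymethyl member's case and -59.7 kcal/mol in the 3-pyridyl member's: the 3-pyridyl member is lower in reaction energy by 1.5 kcal/mol.

At ωB97M-V/def2-TZVP the reaction energy of the methoxymethyl member is -59.2 kcal/mol and that of the 3-pyridyl member -60.5 kcal/mol; the difference comes to 1.3 kcal/mol, and the lower value belongs to the 3-pyridyl member.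

The difference, the 3-pyridyl member's reaction energy less the methoxymethyl member's, is what a formal exchange would cost or give: the 3-pyridyl member's reaction forwards together with the methoxymethyl member's backwards.

The shifts from M06-2X/def2-TZVP to ωB97M-V/def2-TZVP are -1.0 kcal/mol (the methoxymethyl member) and -0.8 kcal/mol (the 3-pyridyl member); the difference between the two changes by 0.2 kcal/mol, from -1.5 kcal/mol to -1.3 kcal/mol.

In this class, where 333 pairs of 229 reactions are counted, the median sizes are 0.5 kcal/mol for the shift of a reaction energy and 0.3 kcal/mol for the change of a difference; in eight pairs out of ten the change stays at 0.6 kcal/mol or less; a lower member can be named at M06-2X/def2-TZVP in 214 pairs: at ωB97M-V/def2-TZVP the same member is lower in 202, the other in none, and the call is too close in 12; that count includes this pair.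

On a further pair from this class, carry the difference at M06-2X/def2-TZVP over unchanged; eight times out of ten the difference at ωB97M-V/def2-TZVP lies within 0.6 kcal/mol of that; in 202 of the 214 ranked pairs the lower member stays the same; the 0.3 kcal/mol of a difference compares with 0.5 kcal/mol for a reaction energy on its own: larger, though not double; the accuracy of either level is not what these counts test.

In this pair the difference changes by 0.2 kcal/mol, within the rule's 0.6 kcal/mol; the 3-pyridyl member stays the lower member, at M06-2X/def2-TZVP and at ωB97M-V/def2-TZVP.

How often such an estimate holds was counted on some computed cases of the class; for further cases it may hold less often.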